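`C=[C:7](/[N:3]=[CH:5]/C)[C:4](C)=O`

C4-C5 has to form and C4-C7 has to break in the reaction `C=[C:7](/[N:3]=[CH:5]/C)[C:4](C)=O>>C=[C:7]=[N:3][CH:5](C)[C:4](C)=O`. Steps of two public data sets, computed anew, with the same pattern of forming, breaking and order-changing bonds between the same elements make up its class. The reactant is an open chain that carries three double bonds and no formal charge. C7 has three neighbours: a terminal methylene carbon joined to it by a double bond, N3 by a single bond, and C4 by a single bond. N3 has two neighbours, C7 and C5, and the C5-N3 bond is an imine double bond. C5 bears one hydrogen and one methyl group. C4 is the carbonyl carbon of an acetyl group: it bears a methyl group and a doubly bonded oxygen, and its remaining bond runs to C7. The double bonds at C7 and at C5 lie on either side of N3, in a chain that runs methylene carbon, C7, N3, C5. The step is a shift of the acetyl group from C7 to C5, across N3. C4-C7 breaks and C4-C5 forms, one bond of each kind, and C4 keeps its methyl group and its oxygen throughout. C7-N3 rises to a double bond, and C5-N3 drops to a single bond. The methylene carbon stays doubly bonded to C7, and no hydrogen changes its place. At the saddle point the reacting atoms C4, C5, N3 and C7 form a ring of four atoms. The product is a ketenimine, isomeric with the reactant: C7 now stands between two double bonds, to the methylene carbon and to N3, and C5 bears four single bonds, to hydrogen, to the methyl group, to N3 and to the acetyl carbon C4. Counted from the minimum at the reactant end of the path: electronic energies, gas phase, geometries from B3LYP-D3(BJ)/def2-SVP throughout. From B3LYP/def2-SVP to B3LYP-D3(BJ)/def2-SVP this step's barrier goes from 80.7 kcal/mol to 79.7 kcal/mol: by -1.0 kcal/mol. Of its class 135 steps are computed alike: for them that move has a median of -0.6 kcal/mol, and eight of ten lie between -1.4 kcal/mol and +0.3 kcal/mol: this step lies inside that span. What to allow for on a next step of this class computed alike: 0.9 kcal/mol around the barrier at B3LYP/def2-SVP with the class's median added, as in eight of ten or more of these steps. This step's own sum, 80.1 kcal/mol, misses its barrier at B3LYP-D3(BJ)/def2-SVP by 0.4 kcal/mol: within the allowance; without the median added the miss is 1.0 kcal/mol; this step is itself among the 135 steps counted.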